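Student: How close can somebody get to the transition state of this vinyl shift with nothing but the drawn structures to go on?

Tutor: Let us begin with what the forecaster could see, and what not. It had the reactant `C=[CH:4][C:6](C)(C(N)[CH:9]=[O:3])[OH:8]` and the product `C=[CH:4][CH:9](C(N)[C:6](C)=[O:8])[OH:3]`, the list of bonds that change, and the method and medium that would be used. It saw no energy, no length and no bond order. From the drawings alone anyone can follow the bookkeeping. The vinyl carbon C4 sits on the carbinol carbon C6 in the reactant and on the former aldehyde carbon C9 in the product, so C6-C4 breaks and C9-C4 forms. The hydroxyl hydrogen H8 leaves O8 and ends on O3, so O8-H8 breaks and O3-H8 forms. The terminal alkene carbon keeps its bonds throughout. The reacting atoms O8, H8, O3, C9, C4 and C6 close a ring of six atoms at the transition state.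

Now the reasoning. The forecaster reasoned that a carbon shift of this kind should be costly, because the migrating carbon would have to be partly bonded to two centres at once. It thought that the hydrogen transfer across a long distance between the oxygens would add to the cost. The forecaster argued that the hydroxyl oxygen on C6 would push electron density toward the breaking bond, and that the carbonyl group at C9 would accept the migrating carbon while its oxygen took the hydrogen. It expected the vinyl group to give C4 some allyl-like delocalisation, which should take something off the cost, but that premise was mistaken: C4 is vinylic, not allylic. With no catalyst at hand, the forecaster concluded that the barrier would still be a demanding one. For the geometry, it expected C6-C4 to be stretched beyond a normal single bond but not gone. The forecaster pictured H8 shared almost evenly between O8 and O3. Because making and breaking should then balance, it guessed a central transition state.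

Let us walk through the optimised saddle point, starting with the carbon that migrates. The old bond starts as C6-C4 at 1.52 Å at the reactant end of the path, and the calculation has C6-C4 at 2.02 Å at the transition state. On that distance, the forecast of 2.12 Å for C6-C4 was 0.10 Å too long, which counts as a hit. The new bond to the carbonyl carbon appears as C9-C4 at 1.89 Å.

Next the hydrogen. The saddle point shows O8-H8 at 1.07 Å and O3-H8 at 1.44 Å. The forecast of 1.18 Å for O3-H8 was 0.26 Å too short.

How far have the bonds come? A word on definitions before that: charges are IAO charges and bond orders are Wiberg bond orders in the IAO basis, at B3LYP-D3(BJ)/def2-SVP. For the two bonds of carbon, C6-C4 has made 57% of its change in bond order at the transition state, and C9-C4 has made 52% of its change in bond order. For the two bonds of hydrogen, O8-H8 has made 28% of its change in bond order, and O3-H8 has made 28% of its change in bond order. Over the whole set, the four forming and breaking bonds have made 41% of their change in bond order on average. As to where the saddle point lies on the path, the blind forecast that the transition state would be central holds: the saddle point is central.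

What remains is the height. The convention comes in here: unless something else is named, an energy here is an electronic energy at ωB97M-V/def2-TZVP on geometries from B3LYP-D3(BJ)/def2-SVP in the gas phase, and a barrier is counted from the minimum at the reactant end of the path. Across the three methods, the barrier in electronic energy above the minimum at the reactant end of the path in the gas phase, always with the saddle point and the minima on both sides as optimised at B3LYP-D3(BJ)/def2-SVP, comes to 54.0 kcal/mol at B3LYP-D3(BJ)/def2-SVP, 57.4 kcal/mol at M06-2X/def2-TZVP and 57.9 kcal/mol at ωB97M-V/def2-TZVP. For the climb itself, the blind forecast of 45.0 kcal/mol for the barrier in electronic energy above the minimum at the reactant end of the path at ωB97M-V/def2-TZVP//B3LYP-D3(BJ)/def2-SVP in the gas phase was 12.9 kcal/mol too low.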